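Start with the drawing: `CO[c:6]1[cH:8][cH:4]o[cH:1]1.FC[CH:7]=[O:2]>>CO[C:6]1=[CH:8][C@H:4]2O[C@@H:1]1[C@H:7](CF)[O:2]2`. On the furan `CO[c:6]1[cH:8][cH:4]o[cH:1]1` the methoxy group sits on C6, and C6 is bonded directly to C1, one of the two reacting ring carbons. The other one, C4, is bonded to C8 and to the ring oxygen, and it carries only hydrogen. The aldehyde `FC[CH:7]=[O:2]` has C7 double-bonded to O2, and C7 carries a methylene group that bears the fluorine. Two bonds form, C1-C7 and C4-O2. In the drawn product C6-C8 rises to a double bond, and C1-C6, C4-C8 and C7-O2 drop to single bonds. The reacting atoms make a ring of six at the transition state, exo in both members.

The second member swaps the fluorine for a pentafluorophenyl group: `Fc1c(F)c(F)c(C[CH:7]=[O:2])c(F)c1F`. The furan stays as it is. In both members the varied group stands on the methylene next to C7, one atom away from an atom that gains a bond.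

The forecaster reasoned that the carbonyl would be a weak partner for the furan. It expected anything that lowers the empty orbital of the carbonyl to matter for the barrier. Fluorine should polarize the carbonyl and make C7 more electrophilic. The pentafluorophenyl group was thought to pull on C7 more weakly, acting through the ring and one more bond. Some dispersion contact between the arene and the furan might give part of that back. The forecaster expected the fluoro member to have the lower barrier, and it guessed a size for the gap.

What follows is electronic energy at ωB97M-V/def2-TZVP on geometries from B3LYP-D3(BJ)/def2-SVP in the gas phase, with each barrier counted from the separated molecules, wherever nothing else is named. On the direction, the blind forecast that the fluoro member would have the lower barrier holds: the barrier in electronic energy above the separated molecules at ωB97M-V/def2-TZVP//B3LYP-D3(BJ)/def2-SVP in the gas phase for the pentafluorophenyl member, 17.0 kcal/mol, is higher than that for the fluoro member, 15.2 kcal/mol. The blind forecast of 1.5 kcal/mol for the gap by which the fluoro member would lie below the other, both barriers taken in electronic energy above the separated molecules at ωB97M-V/def2-TZVP//B3LYP-D3(BJ)/def2-SVP in the gas phase, came out 0.3 kcal/mol too small, which counts as a hit. The barrier in electronic energy above the separated molecules at ωB97M-V/def2-TZVP//B3LYP-D3(BJ)/def2-SVP in the gas phase of the pentafluorophenyl member lies 1.8 kcal/mol above that of the fluoro member.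

Now the transition states. The bond orders are of Wiberg's kind, in the IAO basis, at B3LYP-D3(BJ)/def2-SVP. The varied group sits on the carbon next to C7. The bond to ask about next is C1-C7, and then C4-O2, which closes the ring through the carbonyl oxygen. At the transition state of the fluoro member, C4-O2 is less advanced than C1-C7, and at the transition state of the pentafluorophenyl member, C1-C7 is further along than C4-O2. Setting the two members side by side, the two members are about the same in the C1-C7 distance, the C4-O2 distance, the share of its change in bond order that C1-C7 has made and the share of its change in bond order that C4-O2 has made, all at the transition state. As for the place on the path, the transition state is central in both members.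

At the end of the step, the reaction energy in electronic energy between the separate, relaxed molecules of the two sides at ωB97M-V/def2-TZVP//B3LYP-D3(BJ)/def2-SVP in the gas phase for the fluoro member, -7.9 kcal/mol, is lower than that for the pentafluorophenyl member, -6.3 kcal/mol.

One last pair of barriers comes from the method that made the geometries. The barrier in electronic energy above the separated molecules at B3LYP-D3(BJ)/def2-SVP in the gas phase for the fluoro member, 12.8 kcal/mol, is lower than that for the pentafluorophenyl member, 14.6 kcal/mol.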